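From the drawn reaction `Clc1cc(C(/[CH:4]=[CH:7]/c2ccc(cc2)OC)=O)[nH]c1.[CH:2]1[CH:9]=[CH:1]C[CH:8]=1.N(c1cc(C(F)(F)F)cc(C(F)(F)F)c1)C(=S)Nc1cc(C(F)(F)F)cc(C(F)(F)F)c1>>[CH:2]1[C@@H:8]2C[C@H:1]([CH:9]=1)[C@H:7]([C@@H:4]2C(c1[nH]cc(c1)Cl)=O)c1ccc(OC)cc1.c1c(NC(=S)Nc2cc(C(F)(F)F)cc(c2)C(F)(F)F)cc(C(F)(F)F)cc1C(F)(F)F`, how high is the barrier, and how long are C7-C1 and C4-C8 in the transition state?

As drawn, the step is a Diels-Alder reaction of an unsaturated carbonyl compound with a thiourea beside it.

In the substrate, C7 carries the methoxyphenyl ring and C4 carries the carbonyl group, whose other neighbour is the chlorinated pyrrole ring. In the cyclopentadiene, C1-C9 and C2-C8 are the double bonds, C9-C2 is the single bond between them, and a methylene carbon joins C1 and C8. The diaryl thiourea stands unchanged on both sides of the arrow. Between reactants and product, C7-C1 forms and C4-C8 forms. C7-C4 turns into a single bond, C1-C9 drops to a single bond, C2-C8 turns into a single bond, and C9-C2 turns into a double bond.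

The forecaster saw the drawings, the bonds that change, the method and what was asked, and no number. The forecaster reasoned that the thiourea would bind the carbonyl oxygen and leave the step unchanged. It reasoned that this binding would pull electron density out of the enone and polarise the alkene. The forecaster expected C7 to become the electrophilic end, while C4 should keep the developing negative charge beside the ketone. It thought the methoxyphenyl group on C7 should temper this inequality by donating electrons. It also thought the chloropyrrolyl ketone would be a weaker acceptor than a simple enone. The forecaster judged that thiourea binding should outweigh both effects and give a strongly unequal transition state, with C7-C1 fairly advanced and C4-C8 much longer. For the barrier, the forecaster reasoned from a simple enone meeting cyclopentadiene. It expected the aryl group on C7 to raise that barrier through lost conjugation, and the donor groups should raise it further. It expected thiourea binding to lower the barrier again.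

The source of coordinates and energies is a neural network potential named OrbMol v2. The potential imitates ωB97M-V/def2-TZVPD. A small network trained on like steps at the potential's target DFT level corrected both geometries and energies. The measure is gas-phase electronic energy, from the minimum on the reactant side; at the start of the path the molecules lie together as one complex.

For the height of the step, the calculation arrives at a barrier that comes to 18.4 kcal/mol. The blind guess of 19.0 kcal/mol for the barrier turned out 0.6 kcal/mol too high. Across the whole step stands a reaction energy of -19.7 kcal/mol between the path's two minima, with the products still together as one complex. The start is one located arrangement of the partners, in one conformer, which need not be the lowest.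

GFN2-xTB gave the Wiberg bond orders. Among the bonds of the reactants, the saddle point shows C7-C4 with a bond order of 1.38 in the transition state, C1-C9 with a bond order of 1.41 and C2-C8 with a bond order of 1.49. The diene's central bond appears as C9-C2 with a bond order of 1.41, and the new bonds appear as C7-C1 with a bond order of 0.39 and C4-C8 with a bond order of 0.23.

In the distances, the optimised structure has C7-C1 at 2.08 Å at the saddle, beside C7-C1 of length 1.57 Å at the path's end. The blind forecast of 2.05 Å for C7-C1 in the transition structure turned out 0.03 Å too short. At the other pair of carbons it has C4-C8 measuring 2.32 Å at the saddle point, beside C4-C8 measuring 1.57 Å at the product end. The blind forecast of 2.65 Å for C4-C8 in the transition state proved 0.33 Å too long. The carbonyl group on the alkene lies under the diene (endo), and the other approach is not told here.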